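What is the barrier of the step `COC(=O)[C@@H]1[C@@H]([N+](=O)[O-])[C@:4]2(C)[N:2]=[CH:3][C@H:5]1[N:7]=[N:1]2>>COC(=O)[C@@H]1[C@@H]([N+](=O)[O-])[C:4](C)=[N:2][CH:3]=[CH:5]1.[N:7]#[N:1]` in each kind of energy and from each starting point, and where does the step lead?

C4 carries the methyl group and is bonded to N1, N2 and the ring carbon that bears the nitro group. C5 is bonded to N7, C3 and the ring carbon that bears the ester group. N7 and N1 form a double-bonded bridge between C5 and C4, and N2 and C3 are joined by a double bond. The bonds C4-N1 and N7-C5 break. C4-N2 rises to a double bond, C5-C3 rises to a double bond, N7-N1 rises to a triple bond, and C3-N2 drops to a single bond. The six-membered ring `COC(=O)[C@H]1C=CN=C(C)[C@@H]1[N+](=O)[O-]` remains beside `N#N`.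

The step drawn here, read from left to right, is a retro-Diels-Alder loss of dinitrogen from the bicyclic adduct of an azine and an alkene.

From the structures one would expect N2 to stabilise any radical or charge character developing at C4. The forecaster reasoned that the methyl group on C4 would add a little stabilisation. The forecaster also reasoned that stretching both bonds in one motion would keep the barrier from being very low. Dinitrogen should make the reaction energy negative, and the forecaster reasoned that the conjugated ring would add to that.

What follows is electronic energy at ωB97M-V/def2-TZVP on geometries from B3LYP-D3(BJ)/def2-SVP in the gas phase, with each barrier counted from the reactant at its lowest located minimum, wherever nothing else is named.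

The bare saddle point stands at a 10.1 kcal/mol barrier above the reactant at its lowest located minimum, in electronic energy at ωB97M-V/def2-TZVP//B3LYP-D3(BJ)/def2-SVP in the gas phase. The blind forecast of 30.0 kcal/mol for the barrier in electronic energy above the reactant at its lowest located minimum at ωB97M-V/def2-TZVP//B3LYP-D3(BJ)/def2-SVP in the gas phase lies 19.9 kcal/mol over the calculated value.

Zero-point energy is the next kind to consider, and it brings an 8.3 kcal/mol barrier above the reactant at its lowest located minimum, in electronic energy with zero-point energy at ωB97M-V/def2-TZVP//B3LYP-D3(BJ)/def2-SVP in the gas phase. Counted as a shift, going from electronic energy to electronic energy with zero-point energy at B3LYP-D3(BJ)/def2-SVP in the gas phase lowers the barrier, counted from the reactant at its lowest located minimum, by 1.8 kcal/mol.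

The enthalpy of activation is the enthalpy difference between the saddle point and the reactant, which includes vibrational, rotational and translational energy along with the pressure-volume term. For this step the calculation has an 8.6 kcal/mol barrier above the reactant at its lowest located minimum, in enthalpy at ωB97M-V/def2-TZVP//B3LYP-D3(BJ)/def2-SVP in the gas phase. As a shift, going from electronic energy to enthalpy at B3LYP-D3(BJ)/def2-SVP in the gas phase lowers the barrier, counted from the reactant at its lowest located minimum, by 1.5 kcal/mol.

Free energy comes next, with an 8.0 kcal/mol barrier above the reactant at its lowest located minimum, in free energy (harmonic, 1 atm) at ωB97M-V/def2-TZVP//B3LYP-D3(BJ)/def2-SVP in the gas phase. Counted as a shift, going from electronic energy to free energy (harmonic, 1 atm) at B3LYP-D3(BJ)/def2-SVP in the gas phase lowers the barrier, counted from the reactant at its lowest located minimum, by 2.1 kcal/mol. The treatment of the low modes brings an 8.0 kcal/mol barrier above the reactant at its lowest located minimum, in free energy (low modes after Grimme, 1 atm) at ωB97M-V/def2-TZVP//B3LYP-D3(BJ)/def2-SVP in the gas phase. The change of standard state brings an 8.0 kcal/mol barrier above the reactant at its lowest located minimum, in free energy (harmonic, 1 M) at ωB97M-V/def2-TZVP//B3LYP-D3(BJ)/def2-SVP in the gas phase. Both settings at once bring an 8.0 kcal/mol barrier above the reactant at its lowest located minimum, in free energy (low modes after Grimme, 1 M) at ωB97M-V/def2-TZVP//B3LYP-D3(BJ)/def2-SVP in the gas phase.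

Now for the starting point of the count. The reactant is one molecule, and the barriers so far start from its lowest minimum. The minimum at the reactant end of the path is a zero of its own, and from there the saddle point stands at a 9.3 kcal/mol barrier above the minimum at the reactant end of the path, in electronic energy at ωB97M-V/def2-TZVP//B3LYP-D3(BJ)/def2-SVP in the gas phase.

The path ends with a -39.0 kcal/mol reaction energy between the minima at the two ends of the path, in electronic energy at ωB97M-V/def2-TZVP//B3LYP-D3(BJ)/def2-SVP in the gas phase. The same two minima also give a -37.1 kcal/mol reaction energy between the minima at the two ends of the path, in electronic energy at B3LYP-D3(BJ)/def2-SVP in the gas phase. The separated molecules give a -36.1 kcal/mol reaction energy between the separate, relaxed molecules of the two sides, in electronic energy at ωB97M-V/def2-TZVP//B3LYP-D3(BJ)/def2-SVP in the gas phase. The blind forecast of -45.0 kcal/mol for the reaction energy in electronic energy between the separate, relaxed molecules of the two sides at ωB97M-V/def2-TZVP//B3LYP-D3(BJ)/def2-SVP in the gas phase lies 8.9 kcal/mol under the calculated value.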